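`COC(=O)[C:7](C#N)=[N+:9]=[N-:3].[CH:1]#[CH:2]`

Student: When the diazo compound meets acetylene, what happens along the way to the ring, and how high is the climb?

Tutor: Start with the ring of atoms in which the bonds change. It has five members: C7, N9 and N3 come from the diazo compound `COC(=O)[C:7](C#N)=[N+:9]=[N-:3]`, while C1 and C2 come from acetylene `[CH:1]#[CH:2]`. C7 is the carbon that carries the ester group and the cyano group, N9 is the middle nitrogen with the formal positive charge, and N3 is the terminal nitrogen with the formal negative charge. In the product `COC(=O)[C@:7]1(C#N)[N:9]=[N:3][CH:2]=[CH:1]1` the five atoms make up a five-membered ring as drawn.

Now list the changes. Two bonds are new. C7-C1 forms, and it ties the substituted carbon to one end of acetylene. N3-C2 forms, and it ties the terminal nitrogen to the other end. Inside the diazo unit, C7-N9 drops to a single bond. In acetylene, the triple bond C1-C2 is drawn as a double bond in the product. C7 ends with four single bonds, so the formal charges of the diazo group are gone in the ring.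

The drawings leave several things open. Does the path pass through an intermediate or run in one sweep? Where along it does the transition state lie? How do the two new bonds stand relative to each other as the ring closes? How high is the barrier?

Two conventions are needed for what comes next. For the bonds, the bond orders are of Wiberg's kind, in the IAO basis. For the energies, unless something else is named, an energy here is an electronic energy at B3LYP-D3(BJ)/def2-SVP in the gas phase, and a barrier is counted from the complex of the two partners.

On the overall form of the path, the path runs in one stage. Let us walk it from the reactant end and keep our eyes on the two gaps between the partners, from C7 to C1 and from N3 to C2. Close to the start of the stretch the two molecules face each other across those gaps: 3% into the stretch of the path in which the bonds change, the electronic energy at B3LYP-D3(BJ)/def2-SVP in the gas phase stands at 11.1 kcal/mol above the complex of the two partners; C7-C1 is 2.58 Å long (bond order 0.06), N3-C2 is 2.50 Å long (0.06).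

The next thing to look for is the top of the energy profile. In the calculation, the transition state comes at 36% of the stretch of the path in which the bonds change, and judged by how far the bond changes have come, the transition state is early. The height found there is a 20.9 kcal/mol barrier in electronic energy above the complex of the two partners at B3LYP-D3(BJ)/def2-SVP in the gas phase. A single-point energy on the same geometries yields a 24.2 kcal/mol barrier in electronic energy above the complex of the two partners at ωB97M-V/def2-TZVP//B3LYP-D3(BJ)/def2-SVP in the gas phase.

What of the two new bonds, and where does each pass the midpoint of its change? For the carbon-carbon contact, C7-C1 reaches half of its change at 50% of the stretch of the path in which the bonds change. For the nitrogen-carbon contact, N3-C2 reaches half of its change at 51% of that stretch.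

Finally, look at the product side, where the five atoms are closing into the ring and the two contacts can be read again: 73% into the stretch of the path in which the bonds change, the electronic energy at B3LYP-D3(BJ)/def2-SVP in the gas phase stands at 2.7 kcal/mol below the complex of the two partners; C7-C1 is 1.81 Å long (bond order 0.79), N3-C2 is 1.80 Å long (0.80).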